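`CC[S@@H+:7][Si-:3](c1cccnc1)c1cccnc1`

Si3-H7 to be made and S7-H7 to be broken: those are the two bonds you have to follow through `CC[S@@H+:7][Si-:3](c1cccnc1)c1cccnc1>>CC[S:7][SiH:3](c1cccnc1)c1cccnc1`. As drawn, from left to right, this step is a shift of a hydrogen from sulfur to silicon in the Lewis adduct of a silylene with a single thiol molecule, the second half of the insertion into the S-H bond, computed in the gas phase.

Look at the left-hand molecule with me. What do you find at S7? Three bonds: one to the methylene carbon of an ethyl group, one to H7 and one to Si3, and S7 carries a formal positive charge. And at Si3? Three bonds as well: one to S7 and one to each of two pyridine rings, and here the formal charge is negative. The two formal charges are opposite, and the molecule as a whole is neutral as drawn. What are those rings like? The two are drawn alike. Each has six ring atoms, one of them a nitrogen, and the ring carbon bound to Si3 is separated from that nitrogen by one further ring carbon. Where is the hydrogen that matters? H7 stands on S7, and Si3 bears no hydrogen in this drawing. How many molecules take part? One on the left and one on the right, with the same atoms in both. Now the right-hand molecule: what is new in it? The Si3-H7 bond is new, and both formal charges are gone. Si3 now bears four bonds, to the former H7, to S7 and to the two rings, and S7 now bears two, to the ethyl group and to Si3.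

In the steps of this class one molecule passes through the saddle point; either barrier is a height above the reactant at its lowest located minimum; energies, harmonic frequencies and geometries are from B3LYP-D3(BJ)/def2-SVP, the gas ideal, 1 atm, 298.15 K. The Gibbs free energy of activation is the electronic barrier plus the changes in zero-point energy and thermal enthalpy, plus the entropy term, which is minus the temperature times the change in entropy. This step shows 14.9 kcal/mol as electronic barrier and 12.5 kcal/mol in free energy, hence a correction of -2.4 kcal/mol. Taken alone the entropy term amounts to -0.1 kcal/mol; with one molecule, translation is kept and rotation nearly so, and what changes is vibration. 141 steps counted for the class: a median correction of -2.2 kcal/mol, four in five between -2.8 kcal/mol and -1.7 kcal/mol; this step's correction lies inside that range. On a further step of the class take 2.2 kcal/mol off the electronic barrier and keep a margin of 0.6 kcal/mol: that held in at least four of five counted steps. Tried on this step: 14.9 kcal/mol with 2.2 kcal/mol taken off comes to 12.7 kcal/mol; the calculation gives 12.5 kcal/mol: 0.2 kcal/mol off, inside the margin.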